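How far along its path does the saddle point of this dioxazolone's step lie, and does it go with the others of its class?

Good question, and we can begin with the groups, read straight off the drawing of the reaction: `O=[c:4]1[o:9][n:7][c:2](-[c:1]2ccccc2C(F)F)[o:3]1>>O=[C:4]=[O:9].FC(F)c1cccc[c:1]1[N:7]=[C:2]=[O:3]`. The reactant, `O=[c:4]1[o:9][n:7][c:2](-[c:1]2ccccc2C(F)F)[o:3]1`, is built on a five-membered ring of C4, O9, N7, C2 and O3. C4 stands between O9 and O3 and carries a carbonyl oxygen outside the ring, an atom without a label. N7 stands between O9 and C2 and carries no group at all. C2 stands between N7 and O3 and carries the one substituent of that ring, a benzene ring attached through C1. On the benzene ring, the carbon next to C1 bears a difluoromethyl group, and the other four carbons bear hydrogen.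

The step drawn here, read from left to right, is a loss of carbon dioxide from a dioxazolone to an isocyanate (the Lossen type).

Now follow the atoms through the step. One bond forms, C1-N7, and three break: C1-C2, N7-O9 and C4-O3. C2-O3 rises to a double bond, and O9-C4 rises to a double bond as well. The benzene ring therefore changes its point of attachment: C1 leaves C2 and ends up on N7. C4 departs with O9 and its carbonyl oxygen as carbon dioxide, `O=C=O`. What stays behind is `FC(F)c1cccc[c:1]1[N:7]=[C:2]=[O:3]`: N7 is bound to C1 and doubly to C2, and C2 is doubly bound to O3. The difluoromethyl group stands in the product where it stood in the reactant, on the carbon next to C1. The five-membered ring of the reactant is gone.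

In the calculation, a path was followed from the saddle point down to both ends: the dioxazolone at one end, carbon dioxide and the isocyanate at the other. The question now is how far the four bonds that form or break have come at that saddle point.

A bond's progress is the share made of its change in Wiberg bond order from end to end of the path; the energies, electronic, in the gas phase, at B3LYP-D3(BJ)/def2-SVP, count from the minimum at the reactant end of the path. The barrier comes to 40.1 kcal/mol, the reaction energy to -49.6 kcal/mol. At the saddle point C1-N7 measures 2.15 Å (bond order 0.17), C1-C2 measures 1.53 Å (bond order 0.84), N7-O9 measures 1.92 Å (bond order 0.36) and C4-O3 measures 2.13 Å (bond order 0.20). There the four forming and breaking bonds have come 45% of their way on the mean; in its class, 65 steps computed alike, the median is 45% and eight of ten lie between 44% and 46%: this step lies at that median. These steps split at their median reaction energy, -46.0 kcal/mol: the more downhill half has its saddle points at a median of 45%, the other half at 46%: in this class the two halves do not part clearly; this step is of the more downhill half. Its class beside two others computed alike, in the order of their median reaction energies; each gives that median and the median of how far the bonds have come at the saddle points: this step's class, 65 steps: -46.0 kcal/mol, 45%; a cycloreversion of a primary ozonide to a carbonyl oxide and a carbonyl compound, 32 steps: -10.1 kcal/mol, 54%; a 1,3-shift of a silyl group from nitrogen to oxygen, 46 steps: +9.2 kcal/mol, 51%.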